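The question: follow the step `COC(OC)[B@@H-:4](C)[N+:8](C)=[CH2:6]>>COC(OC)[B:4](C)[N:8](C)[CH3:6]` from the reactant end of its path to the product end, and say which bonds change, where the transition state lies and how high the barrier stands.

Answer. The reactant end is `COC(OC)[B@@H-:4](C)[N+:8](C)=[CH2:6]`. Boron B4 has four neighbours and carries the formal negative charge: it is bonded to the hydrogen H4, a methyl group, a carbon bearing two methoxy groups, and the nitrogen N8. N8 carries the formal positive charge, a methyl group of its own and a double bond to the methylene carbon C6. The other side of the drawing is `COC(OC)[B:4](C)[N:8](C)[CH3:6]`. There the former H4 is bonded to C6, which has become a methyl group on N8; B4 has three neighbours, N8 among them, and neither B4 nor N8 bears a formal charge. Read from the two drawings, the new bond H4-C6 forms, B4-H4 breaks, and C6-N8 drops to a single bond. The atoms B4 and N8 are joined on both sides of the drawing. B4 and C6 are both joined to N8, so H4 passes from one neighbour of N8 to the other.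

The step drawn here, read from left to right, is a hydride shift from boron to carbon in the Lewis adduct of a borane and an imine. The step starts from the Lewis adduct of the borane and the imine, and the B-N bond stays; the saddle point and the path are computed here for that adduct alone, in the gas phase.

What follows is electronic energy at B3LYP-D3(BJ)/def2-SVP in the gas phase, with each barrier counted from the minimum at the reactant end of the path, wherever nothing else is named. By bond order is meant the Wiberg bond order in the IAO basis.

The atoms to look at are H4, B4 and C6. What are the lengths of H4-C6 and B4-H4 near the start of the stretch in which the bonds change? 2% into the stretch of the path in which the bonds change, the electronic energy at B3LYP-D3(BJ)/def2-SVP in the gas phase stands at 26.3 kcal/mol above the minimum at the reactant end of the path; H4-C6 is 2.15 Å long (bond order 0.04), B4-H4 is 1.24 Å long (0.87).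

Where on that stretch does the transition state lie? The transition state is reached at 23% of the stretch of the path in which the bonds change. What position does it take by the bond orders of H4-C6 and B4-H4? The two forming and breaking bonds have made 15% of their change in bond order at the transition state, on average: by that measure (under 40% early, over 60% late) it is early; where it lies on the way, in per cent of the stretch, is another measure. How high is that saddle point? The calculation places the climb at a barrier of 28.5 kcal/mol at B3LYP-D3(BJ)/def2-SVP in the gas phase, in electronic energy, above the minimum at the reactant end of the path. Beside it stands a barrier of 28.8 kcal/mol at ωB97M-V/def2-TZVP//B3LYP-D3(BJ)/def2-SVP in the gas phase, in electronic energy, above the minimum at the reactant end of the path. The path has a single stage.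

Past the saddle point, the atoms to look at are still H4, C6 and B4. What are the lengths and bond orders of H4-C6 and B4-H4 near the close of the stretch? 99% into the stretch of the path in which the bonds change, the electronic energy at B3LYP-D3(BJ)/def2-SVP in the gas phase stands at 0.1 kcal/mol above the minimum at the reactant end of the path; H4-C6 is 1.12 Å long (bond order 0.90), B4-H4 is 2.03 Å long (0.04). From the point at 99% of that stretch the energy has 30.9 kcal/mol yet to fall to the minimum at the product end of the path. The step comes out with a -30.8 kcal/mol reaction energy at B3LYP-D3(BJ)/def2-SVP in the gas phase, in electronic energy, between the minima at the two ends of the path.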